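A: Here is the step, `CC(C)[C@@H](C)[c:3]1[n:5][s:2][c:8](=O)[o:1]1>>CC(C)[C@@H](C)[C:3]#[N+:5][S-:2].O=[C:8]=[O:1]`: which bonds change when this ring comes apart, and how high is the barrier?

B: Start with what sits on the ring in `CC(C)[C@@H](C)[c:3]1[n:5][s:2][c:8](=O)[o:1]1`. C3 carries the one carbon substituent, a branched alkyl group joined through a stereocentre, and that stereocentre bears a methyl group and an isopropyl group. C8 carries an exocyclic oxygen as a carbonyl group. S2, N5 and O1 carry no substituent. Now walk round the ring: C3 is bonded to N5, N5 to S2, S2 to C8, C8 to O1, and O1 back to C3. That makes a ring of five atoms, with C3 and C8 as its two carbons, O1 between them on one side and N5 and S2 between them on the other.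

Next look at the right side of the arrow, which holds two molecules, `CC(C)[C@@H](C)[C:3]#[N+:5][S-:2]` and `O=[C:8]=[O:1]`. The second is carbon dioxide. Its carbon is C8, one of its oxygens is O1, and the other is the carbonyl oxygen of the ring. So this three-atom unit leaves the ring whole, and two ring bonds must break to release it: C3-O1 on one side and S2-C8 on the other. C8-O1 rises to a double bond, and C8 ends up with two double bonds to oxygen.

The other molecule keeps the remaining three ring atoms as an open chain, C3, N5 and S2, with the alkyl group still on C3. C3-N5 is drawn there as a triple bond. N5 bears a formal positive charge and S2 a formal negative charge. The stereocentre stands next to C3 and is drawn the same on both sides of the arrow, and none of its bonds is among those that change. C3-O1 and S2-C8 both break in the same step, and the arrow shows no intermediate.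

Each number in a solvent rests on single points at the gas-phase geometries, in electronic energy at B3LYP-D3(BJ)/def2-SVP, and is set against the gas phase; the barrier is counted from the minimum at the reactant end of the path; up to 0.5 kcal/mol counts as about the same. The calculation gives the step a barrier of 31.8 kcal/mol in the gas phase. With the conductor-like model, acetonitrile lowers the barrier by 2.2 kcal/mol; toluene lowers it by 1.2 kcal/mol. With SMD, acetonitrile lowers the barrier by 2.5 kcal/mol; toluene lowers it by 1.4 kcal/mol. For each solvent the two continuum models, the conductor-like one and SMD, give barriers within 0.5 kcal/mol of each other. By charge is meant the IAO charge. The labelled atoms are O1, S2, C3, N5 and C8 of the ring as drawn, where C3-O1 and S2-C8 break and C3-N5 and C8-O1 gain bond order. Signs aside, the labelled atoms bear 0.19 e less charge at the transition state than at the reactant end of the path. Take the 7,221 steps computed alike whose labelled atoms bear over 0.10 e less charge, signs aside, at the transition state: in every 100 of them acetonitrile in the conductor-like model lowers the barrier in 31, leaves it about the same in 37 and raises it in 32; this step is among the 31 with the lower barrier; in SMD acetonitrile lowers this step's barrier.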